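In `Brc1ccc(/[CH:1]=[CH:9]\[CH2:8][SiH3:3])cc1>>Brc1ccc([C@H:1]([SiH3:3])[CH:9]=[CH2:8])cc1`, the bond to make is Si3-C1 and the bond to break is Si3-C8. As drawn, from left to right, this step is a 1,3-silyl shift of an allylsilane. The reactant is a three-carbon chain on a benzene ring that carries bromine para to the chain. C1 is the chain carbon bonded to the ring, and it bears one hydrogen. C9 is the middle carbon, also with one hydrogen, and it is joined to C1 by a double bond, drawn cis, with the ring and C8 on the same side. C8 is a methylene carbon at the far end of the chain, and it bears the silyl group, whose silicon is Si3 with three hydrogens. In the product, C8-C9 rises to a double bond and C9-C1 drops to a single bond. C8 is now a terminal methylene end, and C9 and C8 make up a vinyl group on C1. C1 then bears four different groups: the ring, hydrogen, the silyl group and the vinyl group. This makes C1 a stereocentre, and the product is drawn as one enantiomer, with that centre defined. Only the level of the energy changes: the geometries are those of B3LYP-D3(BJ)/def2-SVP; electronic energies in the gas phase are used throughout; each reaction energy is taken between the reactant and the product, each at its lowest located minimum. For this step the calculation gives a reaction energy of 6.4 kcal/mol at B3LYP/def2-SVP and of 5.0 kcal/mol at B3LYP-D3(BJ)/def2-SVP, a shift of -1.4 kcal/mol. Among the 227 steps counted for this class, shifts run from -2.8 kcal/mol to -0.7 kcal/mol in eight cases of ten, with a median of -2.0 kcal/mol; this step, one of those counted, lies inside that span. For a further step in this class, the reaction energy at B3LYP-D3(BJ)/def2-SVP is estimated as the one at B3LYP/def2-SVP less 2.0 kcal/mol, give or take 1.3 kcal/mol, that span's farthest reach from its median; that margin is on the change of level alone. Worked on this step, 6.4 kcal/mol less 2.0 kcal/mol makes 4.4 kcal/mol, where B3LYP-D3(BJ)/def2-SVP gives 5.0 kcal/mol; the difference, 0.6 kcal/mol, is inside the margin.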